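`C[C:8]1=[CH:7][C@H:9](Cl)[O:3]1`

A methyl group sits on C8 in the reactant of `C[C:8]1=[CH:7][C@H:9](Cl)[O:3]1>>C[C:8](/[CH:7]=[CH:9]/Cl)=[O:3]`, and C8 also carries O3 and the double bond to C7. C7 bears one hydrogen. C9 bears one hydrogen and the chlorine, and it is the stereocentre of the drawing. O3 links C8 to C9.

What do these atoms make up? The reactant `C[C:8]1=[CH:7][C@H:9](Cl)[O:3]1` holds a ring of four atoms, O3, C8, C7 and C9, with one double bond in it, between C8 and C7. The methyl group and the chlorine stand outside that ring, on the two carbons joined to O3.

Which bonds have to change for the product to appear? The product `C[C:8](=[O:3])/[CH:7]=[CH:9]/Cl` is an open chain, so a ring bond must break. Its O3 is bonded to C8 alone, so O3-C9 is the bond that breaks. It is the one bond that breaks, and no bond forms between atoms that were apart. O3-C8 rises to a double bond, C7-C9 rises to a double bond, and C8-C7 drops to a single bond.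

What do the groups become? C8 ends as the carbonyl carbon of a ketone, bearing the methyl group, O3 and C7. C9 keeps its hydrogen and its chlorine and ends as an alkene carbon, with no stereocentre left. The drawn product places the chlorine and C8 on opposite sides of the C7-C9 double bond. Reactant and product hold the same atoms, so the step is the isomerisation of one molecule.

How high is the barrier on the way from this ring to the open chain?

No structure was relaxed in a solvent: each number there rests on single points at the gas-phase geometries and is set against the gas phase; energies are electronic, at B3LYP-D3(BJ)/def2-SVP, the barrier counted from the minimum at the reactant end of the path; 0.5 kcal/mol or less counts as about the same. The calculation finds a barrier of 19.6 kcal/mol in the gas phase for this ring opening.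

In acetonitrile the conductor-like model lowers the barrier by 0.1 kcal/mol and SMD raises it by 0.4 kcal/mol: both count as about the same as in the gas phase. In toluene the conductor-like model leaves the barrier unchanged to the tenth of a kcal/mol and SMD raises it by 0.3 kcal/mol: both count as about the same as in the gas phase. Acetonitrile and toluene leave the barrier about where the other does, 0.1 kcal/mol apart, both in the conductor-like model.

Which atoms take part in the bond changes of this step?

By charge is meant the IAO charge. The labelled atoms are the four ring atoms as drawn, O3, C7, C8 and C9: O3-C9 breaks, O3-C8 and C7-C9 rise to double bonds, and C8-C7 drops to a single bond. The labelled atoms bear about as much charge, whatever its sign, at the transition state as at the reactant end of the path. In every 100 steps computed alike whose labelled atoms bear about as much charge, signs aside, at the transition state, acetonitrile in the conductor-like model lowers the barrier in 51, raises it in 16 and leaves it about the same in 33: this step belongs to the 33 with about the same barrier; in SMD acetonitrile leaves this step's barrier about the same.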